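What does "the barrier" of this step mean, when one saddle point can be quoted as several different numbers?

The drawing comes first: `C[N+:2](C)([C@H:1](C1CC1)[CH:3]=[CH2:6])[O-:9]>>C[N:2](C)[O:9][CH2:6]/[CH:3]=[CH:1]/C1CC1`. N2 carries a formal plus charge, two methyl groups, the oxygen O9 with its formal minus charge, and C1. C1 bears a hydrogen, a cyclopropyl ring and the vinyl group made of C3 and C6. On the right, the nitrogen is neutral, and O9 stands between N2 and C6.

As drawn, from left to right, this step is a [2,3]-Meisenheimer rearrangement of an allylic amine oxide.

C6-O9 forms and C1-N2 breaks. C3-C1 rises to a double bond, and C6-C3 drops to a single bond.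

What might one foresee from these structures alone? The forecaster reasoned that a charge-separated reactant becomes a neutral molecule. It reasoned that a strong carbon-oxygen bond replaces a weak carbon-nitrogen bond at the positively charged nitrogen. It therefore expected an exothermic step. The forecaster also reasoned that the charge separation raises the energy of the reactant, and that the gas phase adds to the drive toward neutrality. It expected these effects to keep the barrier in check.

Now we can fix a starting point for every number: What follows is electronic energy at ωB97M-V/def2-TZVP on geometries from B3LYP-D3(BJ)/def2-SVP in the gas phase, with each barrier counted from the reactant at its lowest located minimum, wherever nothing else is named. The calculation finds a barrier that comes to 20.9 kcal/mol above the reactant at its lowest located minimum, in electronic energy at ωB97M-V/def2-TZVP//B3LYP-D3(BJ)/def2-SVP in the gas phase.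

The blind forecast of 22.0 kcal/mol for the barrier in electronic energy above the reactant at its lowest located minimum at ωB97M-V/def2-TZVP//B3LYP-D3(BJ)/def2-SVP in the gas phase proved 1.1 kcal/mol too high, which counts as a hit.

Let us change the kind of energy, one term at a time. Zero-point energy brings a barrier that comes to 19.7 kcal/mol above the reactant at its lowest located minimum, in electronic energy with zero-point energy at ωB97M-V/def2-TZVP//B3LYP-D3(BJ)/def2-SVP in the gas phase. Enthalpy is next, with a barrier that comes to 19.6 kcal/mol above the reactant at its lowest located minimum, in enthalpy at ωB97M-V/def2-TZVP//B3LYP-D3(BJ)/def2-SVP in the gas phase.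

The quantity that ties a barrier to a rate is the gap between saddle point and reactant once all the thermal terms are counted in.

Next comes a barrier that comes to 19.8 kcal/mol above the reactant at its lowest located minimum, in free energy (low modes after Grimme, 1 M) at ωB97M-V/def2-TZVP//B3LYP-D3(BJ)/def2-SVP in the gas phase.

Now keep the structures and change the level of theory. One set of structures, the saddle point and the minima on both sides as optimised at B3LYP-D3(BJ)/def2-SVP, gives a barrier in electronic energy above the reactant at its lowest located minimum in the gas phase of 9.9 kcal/mol at B3LYP-D3(BJ)/def2-SVP, 11.7 kcal/mol at B3LYP-D3(BJ)/def2-TZVP, 21.6 kcal/mol at M06-2X/6-311+G(d,p), 18.4 kcal/mol at ωB97X-D/def2-TZVP and 20.9 kcal/mol at ωB97M-V/def2-TZVP.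

Continuum solvent models come last. At B3LYP-D3(BJ)/def2-SVP, in electronic energy, the SMD (solvation model based on density) continuum model of acetonitrile in place of the gas phase raises the barrier, counted from the reactant at its lowest located minimum, by 2.3 kcal/mol.

That leaves the place where the step leads. The step ends with a reaction energy of -16.1 kcal/mol between the minima at the two ends of the path, in electronic energy at ωB97M-V/def2-TZVP//B3LYP-D3(BJ)/def2-SVP in the gas phase.

The blind forecast of -32.0 kcal/mol for the reaction energy in electronic energy between the reactant and the product, each at its lowest located minimum at ωB97M-V/def2-TZVP//B3LYP-D3(BJ)/def2-SVP in the gas phase proved 19.0 kcal/mol too low.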